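The trifluoroacetyl member: `C/[N:3]=[N+:9](\C)[N-:7]C(=O)C(F)(F)F.Br[C:2]#[CH:5]>>C[N:3]1[N:9](C)[N:7](C(=O)C(F)(F)F)[C:2](Br)=[CH:5]1`

The 3-chlorophenyl member: `C/[N:3]=[N+:9](\C)[N-:7]c1cccc(Cl)c1.Br[C:2]#[CH:5]>>C[N:3]1[N:9](C)[N:7](c2cccc(Cl)c2)[C:2](Br)=[CH:5]1`

The two reactions drawn here belong to one class: read from left to right, each is a 1,3-dipolar cycloaddition of an azimine to an alkyne.

The alkyne is the same in both reactions: a triple bond joins C2, which carries the bromine, to C5, which carries a hydrogen. The azimine frame is also shared. It is a chain of three nitrogen atoms, N3, N9 and N7. N3 carries a methyl group and is joined to N9 by a double bond; N9 carries a methyl group of its own and a formal positive charge; N7 carries a formal negative charge.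

Two bonds form, and none breaks as drawn. N3-C5 forms at the hydrogen-bearing end of the alkyne, and N7-C2 forms at the bromine-bearing end. N3-N9 drops to a single bond, and C5-C2 drops to a double bond.

The one group that is changed stands on N7, an atom that gains a bond, so it sits directly on a reacting atom. In the trifluoroacetyl member, N7 is bonded to a carbonyl carbon that carries a trifluoromethyl group. In the 3-chlorophenyl member, N7 is bonded to a benzene ring with a chlorine at the meta position.

Each product is a neutral ring of five atoms, three nitrogens and two carbons, with methyl groups on N3 and N9, the bromine on C2, the hydrogen on C5, and the varied group still on N7.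

A gap is called only where it is larger than 1.0 kcal/mol; a barrier means, for both members, the height above the separated molecules; both levels are asked on one set of geometries, optimised at B3LYP-D3(BJ)/def2-SVP; electronic energy and the gas phase hold for every barrier here.

The barriers at M06-2X/def2-TZVP are 15.4 kcal/mol for the trifluoroacetyl member and 14.1 kcal/mol for the 3-chlorophenyl member, a gap of 1.3 kcal/mol with the 3-chlorophenyl member as the lower.

At ωB97M-V/def2-TZVP one finds a barrier of 13.6 kcal/mol for the trifluoroacetyl member and of 12.9 kcal/mol for the 3-chlorophenyl member, a gap of 0.7 kcal/mol: too close to call.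

The change from M06-2X/def2-TZVP to ωB97M-V/def2-TZVP moves the trifluoroacetyl member's barrier by -1.8 kcal/mol and the 3-chlorophenyl member's by -1.2 kcal/mol: the gap (the 3-chlorophenyl member's barrier less the trifluoroacetyl member's) goes from -1.3 kcal/mol to -0.7 kcal/mol and so moves by 0.6 kcal/mol.

With 570 pairs of 377 reactions of this class counted, the sizes of the moves have these medians: 1.0 kcal/mol for a barrier, 0.4 kcal/mol for a gap; for eight of ten gaps the move is 0.8 kcal/mol or less; where the gap is called at M06-2X/def2-TZVP, in 402 pairs, the order holds at ωB97M-V/def2-TZVP in 358, turns in none and is too close to call in 44; the count holds this pair too.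

For a further pair of this class, the estimate of the gap at ωB97M-V/def2-TZVP is the gap at M06-2X/def2-TZVP, to within 0.8 kcal/mol in eight cases of ten; against a gap's 0.4 kcal/mol, a barrier's own median move is 1.0 kcal/mol: twice as much or more; none of these numbers says how accurate either level is.

Here the gap moves by 0.6 kcal/mol and so lies within the 0.8 kcal/mol that eight of ten keep; and the order that is called at M06-2X/def2-TZVP cannot be called at ωB97M-V/def2-TZVP.

How often such an estimate holds was counted on some computed cases of the class; for further cases it may hold less often.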